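Which bonds have to be made and broken, and between which labelled atoms, in this step: `O=c1o[cH:2][cH:1][cH:8][cH:9]1.O=C[C:5](Cl)=[CH2:3]>>O=C[C@@:5]1(Cl)[C@@H:2]2OC(=O)[C@@H:9]([CH:8]=[CH:1]2)[CH2:3]1`? The step drawn here, read from left to right, is a Diels-Alder reaction of a 2-pyrone with an alkene. Two bonds form: C9-C3 and C2-C5. And which bond breaks? None, as drawn; the other changes on the product side are changes between double and single bonds. Start on the left with `O=c1o[cH:2][cH:1][cH:8][cH:9]1`, a six-membered ring with one oxygen atom and one carbonyl carbon, a cyclic ester. The other four ring atoms are C2, C1, C8 and C9, each with one hydrogen. Of the reacting pair, C2 is bonded to the ring oxygen and C9 to the carbonyl carbon. What is its partner? It is `O=C[C:5](Cl)=[CH2:3]`, an aldehyde with the carbon-carbon double bond C3-C5. C3 is a methylene end, and C5 carries a chlorine atom and the formyl group. On the right stands `O=C[C@@:5]1(Cl)[C@@H:2]2OC(=O)[C@@H:9]([CH:8]=[CH:1]2)[CH2:3]1`, one molecule, a bridged bicycle. In it, C1-C2 drops to a single bond, C9-C8 drops to a single bond and C3-C5 drops to a single bond, while C8-C1 rises to a double bond. What do you find at the new bonds? C3 is now a methylene link between C5 and C9, and C5 bears no hydrogen. The product is drawn as one stereoisomer, with its configuration specified at C5, C2 and C9. The two reaction energies told here are taken between the separate, relaxed molecules of the two sides, as the product side's energy less the reactant side's; the class is one in which two molecules become one; a single level serves throughout, B3LYP-D3(BJ)/def2-SVP in the gas phase, for geometries and harmonic frequencies too. In electronic energy the reaction energy is -23.3 kcal/mol, with zero-point energy -19.1 kcal/mol: this step's correction comes to +4.2 kcal/mol. Zero-point energy is what vibrations hold even at absolute zero; one molecule made from two has more vibrations than the two had together. For the 22,029 computed steps of whatever class in which two molecules become one, the largest with 28 non-hydrogen atoms, the correction has a median of +4.5 kcal/mol, and four in five lie between +3.4 kcal/mol and +5.6 kcal/mol; for a similar step of a class not counted here: add 4.5 kcal/mol to its electronic reaction energy; margin 1.1 kcal/mol. That count is mostly of cycloadditions, though, and a whole class of any kind can lie outside its margin. For the 317 steps counted in this class alone the correction has a median of +4.5 kcal/mol and spans +4.1 kcal/mol to +4.9 kcal/mol in four cases of five; this step lies inside that range. The finer rule puts the reaction energy with zero-point energy of a further step of the class at its electronic reaction energy plus 4.5 kcal/mol, margin 0.4 kcal/mol, that range's farthest reach from its median; the two margins come from how far the corrections scatter; the error of the level itself is in neither. On this step the coarser rule gives -18.8 kcal/mol against -19.1 kcal/mol computed: 0.3 kcal/mol apart, inside the coarser rule's margin of 1.1 kcal/mol. The class's rule on this step: -23.3 kcal/mol plus 4.5 kcal/mol gives -18.8 kcal/mol, 0.3 kcal/mol from the computed -19.1 kcal/mol, inside the class's margin of 0.4 kcal/mol; of the two rules neither lands nearer.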